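The reaction as drawn is `N[C:9](=O)[CH:5](O)[C-:6]=[NH2+:2]>>N[C:9](=O)/[C:6]([NH2:2])=[CH:5]\O`: the reacting carbon C5 carries a hydroxyl group, one hydrogen and the amide carbon C9, and its neighbour C6 carries no hydrogen. A carbon-carbon bond forms, a carbon-carbon bond breaks, a carbon-carbon single bond becomes a double bond and a carbon-nitrogen double bond becomes a single bond: this step and the other members of its class, steps that start from one molecule, taken from a public data set and computed anew, share this pattern of bonds. For the class it counts which bonds change and which of them share an atom, nothing else in the molecule; no member has more than 9 non-hydrogen atoms. The reactant is neutral overall, a chain of three carbons drawn with formal charges on two adjacent atoms: C6 has the negative charge, and N2, which bears two hydrogens, has the positive charge. C9 is the carbonyl carbon of a primary amide group; it bears a doubly bonded oxygen and an amino group, and its third bond runs to C5. In the step, C9-C5 breaks and C9-C6 forms, a shift of the amide group from C5 to C6. In the same step, C6-N2 drops to a single bond and C6-C5 rises to a double bond. At the saddle point, C9, C5 and C6 make up a three-membered ring, with N2 outside it. The product has no formal charges: its new carbon-carbon double bond has the amide group and an amino group on C6, and the hydroxyl group and a hydrogen on C5. In this class one molecule passes through the saddle point; its barriers here are measured from the minimum at the reactant end of the path, at B3LYP-D3(BJ)/def2-SVP, gas phase, on that level's own geometries and harmonic frequencies. The zero-point energy is the vibrational energy left at absolute zero; the saddle point's share less the starting point's is added to the electronic barrier. In electronic energy the barrier is 22.7 kcal/mol, with zero-point energy 21.2 kcal/mol: this step's correction comes to -1.5 kcal/mol. Counted over 114 of the class's steps, the correction has a median of -1.7 kcal/mol; the middle four fifths reach from -2.2 kcal/mol to -1.3 kcal/mol; the step told here lies inside that range. To estimate a further step of this class, take 1.7 kcal/mol off its electronic barrier and expect to be within 0.5 kcal/mol, as for at least four in five counted steps. On this step the rule predicts 21.0 kcal/mol, the calculation finds 21.2 kcal/mol, 0.2 kcal/mol away, inside the margin.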